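The bonds to account for stand in this reaction: `N#[C:5][CH:1](N)[C:2](N)=[O:7]>>N#[C:5][O:7]/[C:2](N)=[CH:1]/N`. C5-O7 has to be made and C1-C5 has to be broken. A class means here the same pattern of bonds that form, break or change their order, between the same elements; its members are steps of two public data sets, computed anew. The starting material is a small primary amide with a busy carbon next to the carbonyl. That carbon, C1, carries one hydrogen, one amino group and a cyano group, whose carbon is C5. C2 is the carbonyl carbon: it carries a second amino group and is double-bonded to O7. C5 is bonded to C1 and triple-bonded to its nitrogen, and that triple bond stands on both sides of the arrow. No reagent appears in the drawing: one molecule goes in, and one isomer with the same atoms comes out. Read the way a bench chemist reads a scheme, the cyano group changes its home within the molecule. C5 holds C1 on the left of the arrow and O7 on the right. C1-C5 breaks, C5-O7 forms, C1-C2 rises to a double bond and C2-O7 drops to a single bond. No hydrogen changes its atom, and both amino groups stay on the carbons that carried them. At the saddle point the reacting atoms C1, C2, O7 and C5 form a ring of four atoms. The product is the cyanate ester of an enol: O7 now links C2 to the cyano carbon, and the new carbon-carbon double bond joins C1, bearing its hydrogen and amino group, to C2, bearing its amino group and O7. Counted from the minimum at the reactant end of the path: electronic energies, gas phase, geometries from B3LYP-D3(BJ)/def2-SVP throughout. +0.7 kcal/mol: by so much this step's barrier moves from B3LYP/def2-SVP, 79.1 kcal/mol, to B3LYP-D3(BJ)/def2-SVP, 79.8 kcal/mol. Among the 241 steps of its class computed alike the median move is +0.3 kcal/mol; between -0.4 kcal/mol and +0.7 kcal/mol lie eight of ten: this step lies at the upper edge of that span. Between B3LYP/def2-SVP and B3LYP-D3(BJ)/def2-SVP the class's median move is small, +0.3 kcal/mol: on a next step of this class computed alike it is the allowance that counts: 0.7 kcal/mol around the barrier at B3LYP/def2-SVP with the median added, as in eight of ten or more of these steps. On this step itself 79.1 kcal/mol with the median added gives 79.4 kcal/mol, 0.4 kcal/mol from the 79.8 kcal/mol at B3LYP-D3(BJ)/def2-SVP: within that allowance; with nothing added the two barriers lie 0.7 kcal/mol apart; this step is itself among the 241 steps counted.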